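One silicon-oxygen bond is made and one is broken in `Cc1ccc([C:7](=[O:5])/[CH:6]=[C:9](/C(F)(F)F)[O:8][SiH3:1])cc1>>Cc1ccc(/[C:7]([O:5][SiH3:1])=[CH:6]/[C:9](C(F)(F)F)=[O:8])cc1`. O5-Si1 forms. O8-Si1 breaks. The step drawn here, read from left to right, is a 1,5-shift of a silyl group between the two oxygens of a silyl enol ether of a 1,3-dicarbonyl compound. The reactant, `Cc1ccc([C:7](=[O:5])/[CH:6]=[C:9](\[O:8][SiH3:1])C(F)(F)F)cc1`, contains a chain of three carbons, C7, C6 and C9, with an oxygen on each end of that chain. C7 is a ketone carbon: it carries O5 through a double bond and also bears a benzene ring with a methyl group para to the point of attachment. C6 lies between C7 and C9 and bears one hydrogen. C9 bears the trifluoromethyl group and O8, and O8 in turn carries the silyl group, whose silicon, Si1, has three hydrogens. C6-C9 is the carbon-carbon double bond of the reactant, and across it O8 and C7 stand cis. O5 is a terminal carbonyl oxygen with no bond to silicon. The atoms O5, C7, C6, C9 and O8 form an unbranched path, with Si1 attached at its O8 end. Besides the two silicon-oxygen bonds, four bonds change in order. O5-C7 drops to a single bond. C7-C6 rises to a double bond. C6-C9 drops to a single bond. C9-O8 rises to a double bond. The silyl group keeps its three hydrogens throughout. In the product, `Cc1ccc(/[C:7](=[CH:6]/[C:9](=[O:8])C(F)(F)F)[O:5][SiH3:1])cc1`, Si1 is bound to O5, C7 bears O5 and the ring and is doubly bonded to C6, and C9 is a ketone carbon bearing O8 and the trifluoromethyl group; across C7-C6, O5 and C9 stand cis. Geometries from B3LYP-D3(BJ)/def2-SVP; on them electronic energies in the gas phase, barriers from the reactant at its lowest located minimum. -0.3 kcal/mol: by so much this step's barrier moves from B3LYP/def2-SVP, 6.1 kcal/mol, to B3LYP-D3(BJ)/def2-SVP, 5.8 kcal/mol. That move has a median of -0.3 kcal/mol in its class (49 steps computed alike) and runs from -0.8 kcal/mol to +0.5 kcal/mol in eight of ten: this step lies inside that span. The class's median move, -0.3 kcal/mol, is small: what counts on a next step of this class computed alike is the allowance: the barrier at B3LYP/def2-SVP with the median added came within 0.8 kcal/mol of the barrier at B3LYP-D3(BJ)/def2-SVP in eight of ten or more of these steps. For this step too the sum came within the allowance: 5.8 kcal/mol, 0.0 kcal/mol from its barrier at B3LYP-D3(BJ)/def2-SVP.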